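Let us put the step on the board and take it slowly: `C[S@:7](=[O:8])[CH:2]1CC(C(F)F)(C(F)F)[CH2:6]1>>C[S:7][OH:8].FC(F)C1(C(F)F)C[CH:2]=[CH:6]1`. The step drawn here, read from left to right, is a sulfoxide syn elimination.

The forecaster pictured one cyclic transfer on seeing these structures, with O8 pulling H6 off C6 as C2-S7 breaks, S7-O8 drops to a single bond and a double bond grows between C2 and C6. It reasoned that no charges would separate, so the barrier would depend on what the cyclic arrangement and the new alkene would cost.

Now we look at the drawing with that in mind. C2 and C6 are neighbours in a four-membered carbon ring, and the ring carbon next to C6 bears two difluoromethyl groups. The forecaster expected the ring to offer the cyclic arrangement at no torsional cost, with H6 held close to the sulfinyl group. It reasoned that the ring alkene would be dearer than the saturated ring, and that part of this cost would already be felt at the saddle point. It thought the two difluoromethyl groups would help the transfer of H6 only slightly. The forecaster concluded that this balance would set the barrier.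

The forecaster then turned to the shape of the saddle point. It argued that C2-S7 would stretch plainly, because that bond would be long and weak. H6 should stand between C6 and O8 and closer to O8, because the forming bond would be short and strong. Bond making and bond breaking should be comparably advanced, which would place the saddle point centrally.

We can now go to the calculation, and we begin with the height of the climb. Energies are given in electronic energy at ωB97M-V/def2-TZVP//B3LYP-D3(BJ)/def2-SVP in the gas phase and a barrier is counted from the reactant at its lowest located minimum, unless something else is named. One set of structures, the saddle point and the minima on both sides as optimised at B3LYP-D3(BJ)/def2-SVP, gives a barrier in electronic energy above the reactant at its lowest located minimum in the gas phase of 28.9 kcal/mol at B3LYP-D3(BJ)/def2-SVP, 34.4 kcal/mol at M06-2X/6-311+G(d,p), 39.3 kcal/mol at M06-2X/def2-TZVP, 41.6 kcal/mol at ωB97X-D/def2-TZVP and 41.2 kcal/mol at ωB97M-V/def2-TZVP. The blind forecast of 37.0 kcal/mol for the barrier in electronic energy above the reactant at its lowest located minimum at ωB97M-V/def2-TZVP//B3LYP-D3(BJ)/def2-SVP in the gas phase lies 4.2 kcal/mol under the calculated value.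

Across the whole step, the calculation places a reaction energy that comes to 26.9 kcal/mol in electronic energy between the separate, relaxed molecules of the two sides at ωB97M-V/def2-TZVP//B3LYP-D3(BJ)/def2-SVP in the gas phase. Next we ask about the surrounding medium. Going from the gas phase to the SMD (solvation model based on density) continuum model of acetonitrile at B3LYP-D3(BJ)/def2-SVP, in electronic energy, raises the barrier, counted from the reactant at its lowest located minimum, by 1.9 kcal/mol. Going from the gas phase to the SMD (solvation model based on density) continuum model of toluene at B3LYP-D3(BJ)/def2-SVP, in electronic energy, moves the barrier, counted from the reactant at its lowest located minimum, by 0.7 kcal/mol: the two values count as about the same.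

Let us walk over to the geometry, starting with the bond to sulfur. The optimised structures give C2-S7 at 1.86 Å at the reactant end of the path and C2-S7 at 2.42 Å at the transition state. The forecast of 2.35 Å for C2-S7 is 0.07 Å shorter than the calculated value and counts as a hit.

Then the migrating hydrogen, on its carbon side: we start from H6-C6 at 1.10 Å at the reactant end of the path and reach H6-C6 at 1.40 Å at the transition state. For the forming bond on the oxygen side we note H6-O8 at 0.97 Å at the product end of the path and H6-O8 at 1.21 Å at the transition state. The forecast of 1.30 Å for H6-O8 is 0.09 Å longer than the calculated value and counts as a hit.

How far have the bonds come at the saddle point? The bond orders are of Wiberg's kind, in the IAO basis and the charges are IAO charges, at B3LYP-D3(BJ)/def2-SVP. We read a bond order of 0.47 for H6-O8 at the transition state, a bond order of 0.42 for H6-C6 and a bond order of 0.41 for C2-S7. Between the two ring carbons stands a bond order of 1.34 for C6-C2. The three forming and breaking bonds have made 54% of their change in bond order on average. The calculation also assigns a synchronicity of 0.97 at the transition state. The blind forecast that the transition state would be central holds: the saddle point is central.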